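Note to self on this pair of paths: look at the atoms before anything else. One molecule is `C[C:9]#[N+:3][S-:5]`, a chain of three heavy atoms with a methyl group on C9 and nothing at all on S5. N3 stands in the middle and carries the formal positive charge, and S5 carries the formal negative one. The other molecule is `CC(C)(C)[C:8]#[CH:7]`, a terminal alkyne: C8 bears the tert-butyl group, C7 bears one hydrogen. So the two ends of the chain meet two alkyne carbons that look nothing alike, one attached to a quaternary carbon and the other to a hydrogen.

Each end of the chain has to find one alkyne carbon, and there are two ways to pair them. One is the substituted carbon at carbon path: `C[C:9]#[N+:3][S-:5].CC(C)(C)[C:8]#[CH:7]>>CC(C)(C)[c:8]1[c:9](C)[n:3][s:5][cH:7]1`. Here C9-C8 forms and S5-C7 forms. The other is the substituted carbon at sulfur path: `C[C:9]#[N+:3][S-:5].CC(C)(C)[C:8]#[CH:7]>>CC(C)(C)[c:8]1[s:5][n:3][c:9](C)[cH:7]1`. Here C9-C7 forms and S5-C8 forms. Each path closes a five-membered ring. In `Cc1nscc1C(C)(C)C` the methyl group and the tert-butyl group end up on neighbouring ring carbons, and the ring hydrogen stands on the carbon bonded to sulfur. In `Cc1cc(C(C)(C)C)sn1` the tert-butyl group stands on the carbon bonded to sulfur, the methyl group stands on the carbon bonded to nitrogen, and the ring hydrogen stands on the carbon between them.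

The forecaster reasoned that C9-C8 would be a short forming bond that brings the methyl group into direct contact with the tert-butyl group. The forecaster pictured the forming sulfur-carbon bond of the other path as a long one. The forecaster thought that unsubstituted sulfur would tolerate the neighbouring tert-butyl group better than a substituted carbon would. The forecaster reasoned that the methyl group on C9 would then face only the hydrogen on C7. Orbital matching should add a small push the same way, with sulfur going to C8. The forecaster expected that both effects would favour the substituted carbon at sulfur path, and that its barrier would lie below the other by a clear gap.

Barriers next. Barriers are counted from the separated molecules; unless something else is named they are given in electronic energy, in the gas phase, at ωB97M-V/def2-TZVP//B3LYP-D3(BJ)/def2-SVP. The blind forecast that the substituted carbon at sulfur path would have the lower barrier holds: the barrier in electronic energy above the separated molecules at ωB97M-V/def2-TZVP//B3LYP-D3(BJ)/def2-SVP in the gas phase on the substituted carbon at carbon path, 16.6 kcal/mol, is higher than that on the substituted carbon at sulfur path, 11.5 kcal/mol. On the size of the gap, the blind forecast of 2.5 kcal/mol for the gap by which the substituted carbon at sulfur path would lie below the other, both barriers taken in electronic energy above the separated molecules at ωB97M-V/def2-TZVP//B3LYP-D3(BJ)/def2-SVP in the gas phase, came out 2.6 kcal/mol too small. Worth keeping at hand: the barrier in electronic energy above the separated molecules at ωB97M-V/def2-TZVP//B3LYP-D3(BJ)/def2-SVP in the gas phase of the substituted carbon at sulfur path lies 5.1 kcal/mol below that of the substituted carbon at carbon path. The substituted carbon at sulfur path is favoured over the substituted carbon at carbon path, of the paths computed.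

What do the two saddle points look like? By bond order is meant the Wiberg bond order in the IAO basis, by charge the IAO charge, at B3LYP-D3(BJ)/def2-SVP. The transition state is early in both paths. On the one side, C9-C8 has made 19% of its change in bond order at the transition state of the substituted carbon at carbon path, and S5-C7 has made 21% of its change in bond order. At the transition state of the substituted carbon at carbon path, S5-C7 and C9-C8 are about equally far along. For the other pairing, C9-C7 has made 20% of its change in bond order at the transition state of the substituted carbon at sulfur path, and S5-C8 has made 15% of its change in bond order.

A second pair of barriers comes from the same structures: the barrier in electronic energy above the separated molecules at B3LYP-D3(BJ)/def2-SVP in the gas phase on the substituted carbon at sulfur path, 6.2 kcal/mol, is lower than that on the substituted carbon at carbon path, 12.2 kcal/mol. At the product end of the two paths, the reaction energy in electronic energy between the separate, relaxed molecules of the two sides at ωB97M-V/def2-TZVP//B3LYP-D3(BJ)/def2-SVP in the gas phase on the substituted carbon at carbon path, -81.8 kcal/mol, is higher than that on the substituted carbon at sulfur path, -84.9 kcal/mol.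

Now the charges, atom by atom. The path that joins C9 to C8 has a charge of -0.09 e on C8 at the transition state of the substituted carbon at carbon path and a charge of -0.22 e on C7. The path that joins C9 to C7 has a charge of 0.00 e on C8 at the transition state of the substituted carbon at sulfur path and a charge of -0.28 e on C7. At the methyl-bearing end of the chain, the charge on C9 at the transition state of the substituted carbon at sulfur path, 0.14 e, is more positive than that at the transition state of the substituted carbon at carbon path, 0.10 e. At the bare end, the charge on S5 at the transition state of the substituted carbon at carbon path, 0.05 e, is more positive than that at the transition state of the substituted carbon at sulfur path, -0.05 e.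

Does the charge on S5 at the transition state go along with the barrier here?

In this pair the lower barrier in electronic energy above the separated molecules at ωB97M-V/def2-TZVP//B3LYP-D3(BJ)/def2-SVP in the gas phase goes with the more negative charge on S5 at the transition state.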